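`C/[C:1](N)=[N:5]/[CH2:8][NH:3]C`

The ring of four reacting atoms at the saddle point, C1, N5, C8 and N3, belongs to the reaction `C/[C:1](N)=[N:5]/[CH2:8][NH:3]C>>C[C:1](N)([N:5]=[CH2:8])[NH:3]C`. In this step a carbon-nitrogen bond forms, a carbon-nitrogen bond breaks, a carbon-nitrogen single bond becomes a double bond and a carbon-nitrogen double bond becomes a single bond; the steps of its class, steps that start from one molecule, taken from a public data set and computed anew, all share this pattern of bonds between the same elements. For the class it counts which bonds change and which of them share an atom, nothing else in the molecule; no member has more than 10 non-hydrogen atoms.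

The reactant `C[NH:3][CH2:8]/[N:5]=[C:1](/C)N` is an open chain. C1 carries a methyl group and an amino group and is doubly bonded to N5, which bears no hydrogen. N5 is singly bonded to C8, a methylene carbon with two hydrogens, and C8 is singly bonded to N3. N3 carries one hydrogen and a methyl group. Along the chain, C1 and N3 stand three bonds apart, with N5 and C8 between them. In the step, N3-C1 forms and C8-N3 breaks. In the same step, C1-N5 drops to a single bond and C8-N5 rises to a double bond. The product `[CH2:8]=[N:5][C:1](C)(N)[NH:3]C` has C1 as a carbon with four single bonds, to its methyl group, its amino group, N5 and N3, and C8 as a methylene end doubly bonded to N5. Reactant and product are isomers, each with seven non-hydrogen atoms. Neither molecule carries a formal charge.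

In this class one molecule passes through the saddle point; level, geometries and harmonic frequencies: B3LYP-D3(BJ)/def2-SVP, gas phase; both barriers count from the minimum at the reactant end of the path. A barrier with zero-point energy is the electronic barrier plus the change in the energy that vibrations retain at absolute zero. This step's barrier: 70.1 kcal/mol in electronic energy, 67.6 kcal/mol with zero-point energy; the correction is -2.5 kcal/mol. 99 of this class's steps give a median correction of -1.6 kcal/mol; their middle four fifths span -2.5 kcal/mol to -0.8 kcal/mol; the step told here lies at the lower end of that range. For a further step of the class: its electronic barrier less 1.6 kcal/mol, margin 0.9 kcal/mol: enough in at least four of five counted steps. 70.1 kcal/mol less 1.6 kcal/mol leaves 68.5 kcal/mol; computed: 67.6 kcal/mol; the gap, 0.9 kcal/mol, lies inside the margin.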